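`C=[C:8](/[CH:1]=[CH:2]\O)[C:7](C)(C)[CH3:9]`

On the reacting carbons of this diene sit a tert-butyl group and a hydroxyl group: the tert-butyl group hangs on C8 through its quaternary carbon C7, and the hydroxyl group stands on C2, at the other end of the C2-C1 double bond. The step is `C=[C:8](/[CH:1]=[CH:2]\O)[C:7](C)(C)[CH3:9]>>C[C:7](C)=[CH2:9].C=[C:8]=[CH:1][CH2:2]O`. A class here gathers steps in which the same bonds change; in this step a carbon-hydrogen bond forms, a carbon-carbon bond breaks, a carbon-hydrogen bond breaks, two carbon-carbon single bonds become double bonds and a carbon-carbon double bond becomes a single bond; its fellow members are steps that start from one molecule, from two public data sets, recomputed here. The sorting looks at the changing bonds and at which of them share an atom, at nothing beyond in the molecule; the members hold up to 10 non-hydrogen atoms.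

The reactant is a dienol. C8 carries a methylene end by a double bond and is joined by a single bond to C1, which bears one hydrogen. C2 bears one hydrogen besides its hydroxyl group, and that hydroxyl group and C8 stand cis across the C2-C1 double bond. C7 bears two methyl groups besides C9, and C9 is a third methyl carbon, with H9 among its three hydrogens. H9 passes from C9 to C2: C9-H9 breaks and C2-H9 forms. C7-C8 breaks, which splits the one molecule into two. C7-C9 rises to a double bond, C8-C1 rises to a double bond, and C2-C1 drops to a single bond. At the saddle point the reacting atoms H9, C2, C1, C8, C7 and C9 form a ring of six atoms. One product is isobutene. The other is an allene: C8 now bears two double bonds, and C2 bears two hydrogens and the hydroxyl group.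

The geometries come from B3LYP-D3(BJ)/def2-SVP; the barriers, electronic energies in the gas phase, count from the minimum at the reactant end of the path. 77.1 kcal/mol at M06-2X/def2-TZVP, 79.1 kcal/mol at ωB97M-V/def2-TZVP: this step's barrier moves by +2.0 kcal/mol between the two. Of its class 50 steps are computed alike: for them that move has a median of +1.3 kcal/mol, and eight of ten lie between -0.1 kcal/mol and +2.0 kcal/mol: this step lies at the upper edge of that span. A median move of +1.3 kcal/mol is less than the scatter around it: the allowance counts for more than the median; for a next step computed alike expect the barrier at ωB97M-V/def2-TZVP within 1.4 kcal/mol of its barrier at M06-2X/def2-TZVP plus the class's median: it held in eight of ten or more of these steps. If nothing is added, this step's barrier at M06-2X/def2-TZVP is 2.0 kcal/mol off the one at ωB97M-V/def2-TZVP; the class's median added gives a sum of 78.4 kcal/mol, 0.7 kcal/mol away: within the allowance. This step is one of the 50 steps counted.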